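How high is the pass that separates these two molecules from their product? The reaction as drawn is `O=C1CC/[N+:5](=[CH:8]\C2CC2)[N-:4]1.C[N:7]=[CH2:2]>>C[N:7]1[C@H:8](C2CC2)[N:5]2CCC(=O)[N:4]2[CH2:2]1`. The step drawn here, read from left to right, is a 1,3-dipolar cycloaddition of an azomethine imine to an imine. To keep the two molecules apart: partner A is `O=C1CC/[N+:5](=[CH:8]\C2CC2)[N-:4]1`, which bears N4, N5 and C8, and partner B is `[CH2:2]=[N:7]C`, which bears C2 and N7.

Begin with what the drawing shows. Partner A is a five-membered ring with a carbonyl group beside N4. N4 carries the negative formal charge and N5 the positive one. N5 is double-bonded to C8, which bears a cyclopropyl group and one hydrogen. Partner B is simple to read: N7 carries a methyl group and is double-bonded to C2, a methylene end.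

What must change? C8-N7 forms, and N4-C2 forms. C8-N5 drops to a single bond, and N7-C2 drops to a single bond. The product holds two fused five-membered rings. The drawing says nothing about the geometry at the top of the pass, or about what the climb costs.

So start with distances. The optimised transition state has lengths of 2.00 Å for C8-N7 and 2.09 Å for N4-C2 at the transition state. For scale, compare C8-N7 at 1.46 Å at the product end of the path and N4-C2 at 1.45 Å.

A distance gives no count of bonding, and a count is wanted next. By bond order is meant the Wiberg bond order in the IAO basis, by charge the IAO charge, at B3LYP-D3(BJ)/def2-SVP. For the new bonds, the bond order of C8-N7 at the transition state, 0.43, and that of N4-C2, 0.39, are about the same. The old double bonds show a bond order of 1.33 for C8-N5 at the transition state and a bond order of 1.51 for N7-C2. How far has the whole event come? The two forming bonds have made 42% of their change in bond order on average. How evenly is the work shared? The structure carries a synchronicity of 0.95 at the transition state.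

Where does this structure lie between reactant and product? The transition state is central. Does the path stop anywhere on the way? Along the path the bonds change in one stage.

What happens to the negative end of the dipole on the way up? The path starts with N4 with a charge of -0.36 e at the reactant end of the path, and the saddle point has N4 with a charge of -0.30 e at the transition state.

Now the height itself. The setting, unless another is named: electronic energy, ωB97M-V/def2-TZVP//B3LYP-D3(BJ)/def2-SVP, the gas phase, with a barrier measured from the separated molecules. The transition state computed for this step is the exo one. The climb comes out as a barrier of 7.6 kcal/mol at ωB97M-V/def2-TZVP//B3LYP-D3(BJ)/def2-SVP in the gas phase, in electronic energy, above the separated molecules.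

What does it cost to bend each partner into shape, and what comes back? At the lower level of the geometry, the 17.5 kcal/mol of electronic energy to distort partner A, the 8.1 kcal/mol of electronic energy to distort partner B and the electronic interaction energy of -20.6 kcal/mol between them add up to the barrier of 5.0 kcal/mol in electronic energy above the separated molecules at B3LYP-D3(BJ)/def2-SVP in the gas phase. Which partner pays the bill? The electronic distortion energy of partner B at B3LYP-D3(BJ)/def2-SVP in the gas phase, 8.1 kcal/mol, is smaller than that of partner A, 17.5 kcal/mol.

And where does the step end? The calculation closes it with a reaction energy of -36.0 kcal/mol at ωB97M-V/def2-TZVP//B3LYP-D3(BJ)/def2-SVP in the gas phase, in electronic energy, between the separate, relaxed molecules of the two sides.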